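`Fc1ccc([C@H:5]2[CH:6]=[CH:4][S:9]2)cc1>>Fc1ccc(/[CH:5]=[CH:6]/[CH:4]=[S:9])cc1`

`CC[C@@H:5]1[CH:6]=[CH:4][S:9]1>>CC/[CH:5]=[CH:6]/[CH:4]=[S:9]`

Each of the two reactions drawn here, read from left to right, is a four-electron ring opening of a 2H-thiete.

Note to self: the single change between the two structures is the group on C5, a 4-fluorophenyl group in the 4-fluorophenyl member and an ethyl group in the ethyl member. The rest is one shared skeleton. Each reactant is a four-membered ring made of one sulfur atom and three carbon atoms, with one double bond in the ring. Going round it: S9 is bonded to C5 and to C4, C4 is double-bonded to C6, and C6 is bonded to C5, which closes the loop. C5 is the saturated ring carbon: it carries one hydrogen and the varied group, and it is a stereocentre as drawn. In both members S9-C5 breaks, and no bond forms between atoms that were apart. As drawn, S9-C4 rises to a double bond, C6-C5 rises to a double bond, and C4-C6 drops to a single bond. The varied group sits directly on C5, a reacting atom that loses its bond to S9. Each product is an open-chain thioaldehyde, with S9 double-bonded to C4 at one end. The double bond between C5 and C6 is drawn trans, with the varied group on C5 across from C4 on C6, and C5 is no stereocentre any more.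

The kind of energy and the level stay the same throughout: electronic energy, at B3LYP-D3(BJ)/def2-SVP; no lower barrier is named where the two lie within 1.0 kcal/mol; one set of geometries, from the gas phase, serves both media; both members' barriers are counted from the reactant at its lowest located minimum.

In the gas phase the calculation gives 14.0 kcal/mol for the 4-fluorophenyl member and 21.3 kcal/mol for the ethyl member: the two lie 7.3 kcal/mol apart, and the 4-fluorophenyl member has the lower barrier.

In a conductor-like polarizable continuum model of toluene the barrier is 13.1 kcal/mol for the 4-fluorophenyl member and 20.5 kcal/mol for the ethyl member: the 4-fluorophenyl member has the lower barrier, by 7.4 kcal/mol.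

With the change of medium the 4-fluorophenyl member's barrier moves by -0.9 kcal/mol and the ethyl member's by -0.8 kcal/mol; the gap, the ethyl member's barrier less the 4-fluorophenyl member's, goes from +7.3 kcal/mol to +7.4 kcal/mol: a move of 0.1 kcal/mol.

Over 114 counted pairs, made of 91 reactions of this class, the same change of medium moves a barrier by 0.6 kcal/mol in the median and a pair's gap by 0.2 kcal/mol, sizes without sign; eight of ten gaps move by 0.5 kcal/mol or less; 72 of the pairs have a gap that is called in the gas phase: in the conductor-like model of toluene the order is kept in 69 of these, turned round in none and too close to call in 3; this pair is one of those counted.

For a further pair of this class, the gap in the conductor-like model of toluene is usually found within 0.5 kcal/mol of the gap in the gas phase; a barrier by itself moves by 0.6 kcal/mol in the median, at least twice as far as a gap (0.2 kcal/mol); these numbers are on the change of medium alone, not on how true the continuum model is.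

This pair's own move of the gap, 0.1 kcal/mol, lies within the 0.5 kcal/mol that covers eight cases of ten; the order of the two holds, with the 4-fluorophenyl member the lower in the gas phase as in the conductor-like model of toluene.

How often such an estimate holds was counted on some computed cases of the class; for further cases it may hold less often.

Outside that comparison, on the same geometries, the more reliable ωB97M-V/def2-TZVP gives gas-phase barriers of 21.6 kcal/mol for the 4-fluorophenyl member and 27.0 kcal/mol for the ethyl member.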